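Question: describe the step in which `C=O` and `[H]/N=C/C(C)=C=N` give `[H]/N=C(\OC)C(=C)/C=N/[H]`, and state how high its barrier comes out at each level applied to it.

Answer. In `[H]/N=C/[C:3](=[C:10]=[NH:2])[CH3:8]` the central carbon C3 carries three groups: the methyl carbon C8 with the hydrogen H8, an imine arm, and the cumulated carbon C10, which is double-bonded both to C3 and to the nitrogen N2. The partner `[O:7]=[CH2:4]` is a carbonyl group, O7 double-bonded to the methylene carbon C4. In `[H]/N=C/[C:3](/[C:10]([O:7][CH3:4])=[N:2]/[H])=[CH2:8]` the oxygen O7 is attached to C10, and H8 has moved from the methyl carbon to C4, which has become the carbon of a methoxy group. Two new bonds are made, C10-O7 forms and C4-H8 forms, while C8-H8 breaks. Around them the drawn bonds shift: C3-C8 rises to a double bond, C10-C3 drops to a single bond, and C4-O7 drops to a single bond. At the saddle point the reacting atoms H8, C8, C3, C10, O7 and C4 form a ring of six atoms.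

How high is the barrier of this step, and how much does the number move when the level is changed? A convention comes beforehand: unless something else is named, an energy here is an electronic energy at B3LYP-D3(BJ)/def2-SVP in the gas phase, and a barrier is counted from the separated molecules. For the geometry's own level the calculation gives a barrier of 26.8 kcal/mol in electronic energy above the separated molecules at B3LYP-D3(BJ)/def2-SVP in the gas phase.

The other two levels are single points on the same optimised structures. What does the next one give? The calculation yields a barrier of 34.3 kcal/mol in electronic energy above the separated molecules at M06-2X/def2-TZVP//B3LYP-D3(BJ)/def2-SVP in the gas phase. Set against the geometry's own level, in electronic energy in the gas phase, the change from B3LYP-D3(BJ)/def2-SVP to M06-2X/def2-TZVP//B3LYP-D3(BJ)/def2-SVP raises the barrier, counted from the separated molecules, by 7.5 kcal/mol.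

And the remaining one? Here the calculation gives a barrier of 34.8 kcal/mol in electronic energy above the separated molecules at ωB97M-V/def2-TZVP//B3LYP-D3(BJ)/def2-SVP in the gas phase. As for its shift, in electronic energy in the gas phase, the change from B3LYP-D3(BJ)/def2-SVP to ωB97M-V/def2-TZVP//B3LYP-D3(BJ)/def2-SVP raises the barrier, counted from the separated molecules, by 8.0 kcal/mol.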